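Start with the drawing, `COC(=O)[CH:6]=[N+:8]=[N-:5].CC(=O)[C:4]#[CH:7]>>COC(=O)[C@@H:6]1[N:8]=[N:5][C:4](C(C)=O)=[CH:7]1`, and with the groups that sit on or next to the reacting atoms. As drawn, from left to right, this step is a 1,3-dipolar cycloaddition of a diazo compound to an alkyne.

What does the diazo compound bring? Its carbon C6 bears a hydrogen and a methyl ester group, and C6 is doubly bonded to N8. N8 carries the formal positive charge and is doubly bonded to the end atom N5, which carries the formal negative charge. And the alkyne? Its triple bond joins C4 and C7. C7 is the terminal carbon and bears a hydrogen, while C4 bears an acetyl group. You can now see that each molecule has a carbonyl carbon bonded directly to a reacting carbon: the ester carbonyl on C6 and the ketone carbonyl on C4.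

Which bonds change? Two new bonds form, and each joins one molecule to the other: C6-C7 and N5-C4. Look at how the ends pair up. The carbon with the ester group bonds to the carbon with the hydrogen, and the end nitrogen bonds to the carbon with the acetyl group. Within the diazo compound, C6-N8 drops to a single bond. Within the alkyne, C7-C4 drops to a double bond. At the transition state, the reacting atoms C6, C7, C4, N5 and N8 form a ring of five atoms.

What is new in the product? You have a five-membered ring with no formal charges, and a double bond joins its two neighbouring nitrogens. C6 is now a stereocentre, bearing four different groups.

Both barriers count from the separated molecules, at B3LYP-D3(BJ)/def2-SVP in the gas phase, with geometries and harmonic frequencies of that level; in this class two molecules meet at the saddle point. Zero-point energy is what a molecule's vibrations keep at absolute zero; a barrier takes in its change from starting point to saddle point. 10.5 kcal/mol in electronic energy, 11.3 kcal/mol with zero-point energy: a correction of +0.8 kcal/mol. In the 227 reactions counted for this class the median correction is +0.8 kcal/mol, four in five from +0.5 kcal/mol to +1.2 kcal/mol. Adding 0.8 kcal/mol to the electronic barrier of each of these reactions gave the one with zero-point energy to within 0.4 kcal/mol in at least four cases in five: the margin to keep. Here: 11.3 kcal/mol by the sum, 11.3 kcal/mol by the calculation: 0.0 kcal/mol apart, inside the margin.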